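Let us begin with what our forecaster had on the desk: two drawn structures, the list of bonds that change, the level and the medium, and nothing computed, neither an energy nor a length nor a charge. In this case partner A is `C=[CH:3]C`, which bears H3 and C3, and partner B is `[H]/N=[C:5](\C)[O:1]O`, which bears O1 and C5. What can you read off the drawing? C3 is the central carbon of the alkene, and it carries H3 and a methyl group. C5 carries a methyl group, the imino nitrogen and O1, and O1 is joined to a second oxygen. Which bonds change? C5-C3 forms and O1-H3 forms, while C3-H3 breaks and C5-O1 breaks. So H3 crosses from carbon to oxygen, and C5 trades O1 for C3. The reacting atoms form a ring of four atoms at the transition state.

What would you make of that with no computer at hand? The forecaster reasoned that this is a four-centre exchange, and it thought the four orbitals could not align well in such a ring. The forecaster argued that H3 on a trigonal carbon would be strongly held, and it thought O1 would be a reluctant proton acceptor. The forecaster thought the weak oxygen-oxygen link would make the peroxy group a reasonable leaving group, but that reason is mistaken: the link stays intact, and the group leaves by breaking C5-O1. Two bonds would have to go far toward breaking at once, and the forecaster reasoned from this to a figure for the barrier. And the place of the transition state on the path? The forecaster judged the bonds lost and gained to be roughly balanced, so the transition state should sit near the middle. And the lengths? In so tight a ring H3 should sit roughly midway between its two heavy atoms, and the forecaster inferred a C3-H3 distance from that. C5-O1 should be stretched as well, and the forecaster guessed a length for it too.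

Now let us open the calculation. The computed saddle point carries a single imaginary frequency of 1202i cm-1. What stretches in that mode? Look at the hydrogen in transit. Of the stretching of the four forming and breaking bonds in the imaginary mode, O1-H3 makes up 51%. Of the stretching of the four forming and breaking bonds in the imaginary mode, C3-H3 makes up 45%.

How high is the pass? You need the conventions first: the level is ωB97M-V/def2-TZVP//B3LYP-D3(BJ)/def2-SVP in the gas phase and the energies are given in electronic energy, unless something else is named; a barrier is counted from the separated molecules. Keeping the structures of the saddle point and of the minima on both sides as B3LYP-D3(BJ)/def2-SVP gave them, the barrier in electronic energy above the separated molecules in the gas phase is 80.5 kcal/mol at B3LYP-D3(BJ)/def2-SVP, 90.1 kcal/mol at M06-2X/def2-TZVP and 88.6 kcal/mol at ωB97M-V/def2-TZVP. The blind forecast of 70.0 kcal/mol for the barrier in electronic energy above the separated molecules at ωB97M-V/def2-TZVP//B3LYP-D3(BJ)/def2-SVP in the gas phase came out 18.6 kcal/mol too low.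

Which partner pays for the deformation? The electronic distortion energy of partner B at B3LYP-D3(BJ)/def2-SVP in the gas phase, 70.7 kcal/mol, is larger than that of partner A, 13.7 kcal/mol. Against that stands an electronic interaction energy of -3.9 kcal/mol between the two distorted partners at the transition state at B3LYP-D3(BJ)/def2-SVP in the gas phase. How do the orbitals of the two partners line up? The gap from the HOMO of partner A to the LUMO of partner B at B3LYP-D3(BJ)/def2-SVP, 7.2 eV, and the gap from the HOMO of partner B to the LUMO of partner A at B3LYP-D3(BJ)/def2-SVP, 7.3 eV, are about the same. And the step as a whole? In the calculation it comes with a 6.4 kcal/mol reaction energy in electronic energy between the separate, relaxed molecules of the two sides at ωB97M-V/def2-TZVP//B3LYP-D3(BJ)/def2-SVP in the gas phase.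

Now walk around the ring with me. Take the carbon that holds the hydrogen: the optimised structures show C3-H3 measuring 1.10 Å at the reactant end of the path and C3-H3 measuring 1.26 Å at the transition state. The forecast of 1.45 Å for C3-H3 came out 0.19 Å too long. Step across the ring, and the computed structures have C5-O1 measuring 1.38 Å at the reactant end of the path and C5-O1 measuring 2.00 Å at the transition state. The forecast of 1.95 Å for C5-O1 came out 0.05 Å too short, which counts as a hit. What of the two new bonds? They show C5-C3 measuring 2.03 Å and O1-H3 measuring 1.37 Å. Their endpoints are C5-C3 measuring 1.50 Å at the product end of the path and O1-H3 measuring 0.98 Å.

One more convention now: by bond order is meant the Wiberg bond order in the IAO basis, by charge the IAO charge, at B3LYP-D3(BJ)/def2-SVP. Where does the charge go? Partner A has given up 0.18 e of charge at the transition state, and partner B has taken up 0.18 e of charge at the transition state. The hydrogen in transit shows H3 with a charge of 0.13 e at the reactant end of the path and H3 with a charge of 0.27 e at the transition state. The oxygen that receives it shows O1 with a charge of -0.17 e at the reactant end of the path and O1 with a charge of -0.38 e at the transition state.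

And the bonds themselves? Within the breaking pair, the bond order of C3-H3 at the transition state, 0.51, is larger than that of C5-O1, 0.35. Within the forming pair, the bond order of C5-C3 at the transition state, 0.39, is larger than that of O1-H3, 0.28. How far has each one come? Start with the breaking pair: C5-O1 has covered 65% of the way to its product bond order at the transition state, and C3-H3 has covered 46% of the way to its product bond order. Now the forming pair: C5-C3 has covered 37% of the way to its product bond order, and O1-H3 has covered 34% of the way to its product bond order. Taken over the ring, the step has a synchronicity of 0.85 at the transition state. Is there any intermediate to look for? Along the path the bonds change in one stage.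

One question remains for you: where on the path does this point lie? The four forming and breaking bonds have made 46% of their change in bond order on average at the transition state. The blind forecast that the transition state would be central holds: the transition state is central.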